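As drawn, `FC(F)(F)[C:4]#[N+:3][S-:8].N#CC[N:6]=[CH2:9]>>N#CC[N:6]1[C:4](C(F)(F)F)=[N:3][S:8][CH2:9]1` puts a trifluoromethyl group on C4 and a cyanomethyl group on N6. As drawn, from left to right, this step is a 1,3-dipolar cycloaddition of a nitrile sulfide to an imine. In the nitrile sulfide, C4 is triple-bonded to N3, and its other neighbour is the trifluoromethyl carbon. N3 carries a formal positive charge, while S8, bonded to N3 alone, carries a formal negative charge. In the imine, N6 is double-bonded to C9. C9 is a methylene end with two hydrogens, and the cyano group stands one methylene carbon away from N6. The product side holds a single neutral molecule, a five-membered ring of two carbons, two nitrogens and one sulfur. Two bonds are new in it: C4-N6 forms, and S8-C9 forms. As drawn, no pair of bonded atoms comes apart. C4-N3, triple in the nitrile sulfide, stands as a double bond in the ring, and N6-C9 drops to a single bond. Neither formal charge appears in the product. C4 has N3, N6 and the trifluoromethyl carbon as neighbours. N6 has three carbon neighbours: C4, C9 and the methylene carbon of the cyanomethyl group. S8 is bonded to N3 and C9. All energies are electronic energies in the gas phase; by reaction energy is meant the difference between the separate, relaxed molecules of the two sides; the two levels differ in how the energy is computed, not in the structures: the geometries are those of B3LYP-D3(BJ)/def2-SVP. This step's reaction energy reads -53.7 kcal/mol at M06-2X/def2-TZVP and -57.3 kcal/mol at ωB97M-V/def2-TZVP, a shift of -3.6 kcal/mol. For this class (69 counted steps), shifts run from -5.3 kcal/mol to -3.7 kcal/mol in eight cases of ten, with a median of -4.5 kcal/mol; this step is among those counted and lies over that span. With a further step of this class in hand, take 4.5 kcal/mol off its reaction energy at M06-2X/def2-TZVP to estimate the one at ωB97M-V/def2-TZVP; 0.8 kcal/mol is the margin (how far that span reaches from its median); that margin is on the change of level alone. This step by the rule: -53.7 kcal/mol less 4.5 kcal/mol comes to -58.2 kcal/mol; at ωB97M-V/def2-TZVP the calculation gives -57.3 kcal/mol, 0.9 kcal/mol away, outside the margin.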